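`O=[C:1](O)[C@@H:6](O)[C@H:5](O)[O:8]O`

The ring of four reacting atoms at the saddle point, C1, C6, C5 and O8, holds every bond that changes in `O=[C:1](O)[C@@H:6](O)[C@H:5](O)[O:8]O>>O/[CH:5]=[CH:6]/O.O=[C:1](O)[O:8]O`. The steps classed with this one are steps that start from one molecule, taken from two public data sets and computed anew; they share one pattern of bonds with it: a carbon-oxygen bond forms, a carbon-carbon bond breaks, a carbon-oxygen bond breaks and a carbon-carbon single bond becomes a double bond. Of a structure only the changing bonds, and which of them have an atom in common, decide on membership; 10 non-hydrogen atoms is the largest member's size. The reactant `O=[C:1](O)[C@@H:6](O)[C@H:5](O)[O:8]O` is a carboxylic acid with a chain of three carbons. C1 is the acid carbon, with a doubly bonded oxygen and a hydroxyl group besides its bond to C6. C6 is a stereocentre that bears a hydroxyl group and one hydrogen, and it is joined to C5. C5, a second stereocentre, bears a hydroxyl group, one hydrogen and O8, the inner oxygen of a hydroperoxy group; the outer oxygen of that group carries its hydrogen. C1-O8 forms between the acid carbon and the peroxide oxygen, while C6-C1 breaks and C5-O8 breaks. C5-C6 rises to a double bond. The one molecule gives two. In `O/C=C/O`, the new double bond joins two carbons that each bear one hydroxyl group and one hydrogen, with the hydroxyl groups trans across it. In `O=[C:1](O)[O:8]O`, C1 now bears O8 and with it the hydroperoxy group. The two barriers are taken from the minimum at the reactant end of the path; one level serves throughout, B3LYP-D3(BJ)/def2-SVP in the gas phase, for geometries and harmonic frequencies too; in this class one molecule passes through the saddle point. To the electronic barrier is added the change in zero-point energy, the energy that a molecule's vibrations keep even at absolute zero. -2.6 kcal/mol: that is the correction of this step, whose barrier is 52.2 kcal/mol in electronic energy and 49.6 kcal/mol with zero-point energy. In the 325 steps counted for this class the median correction is -3.1 kcal/mol, four in five from -4.3 kcal/mol to -2.0 kcal/mol; this step's correction lies inside that range. To estimate a further step of this class, take 3.1 kcal/mol off its electronic barrier and expect to be within 1.2 kcal/mol, as for at least four in five counted steps. For this step the median correction gives 49.1 kcal/mol, the computed barrier 49.6 kcal/mol: a gap of 0.5 kcal/mol, inside the margin.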